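`C[C:2](=[O:9])/[CH:6]=[CH:5]\[O:1][C:8](=O)C1OCCO1>>C/[C:2]([O:9][C:8](=O)C1OCCO1)=[CH:6]/[CH:5]=[O:1]`

`C[C:2](=[O:9])/[CH:6]=[CH:5]\[O:1][CH:8]=O>>C/[C:2]([O:9][CH:8]=O)=[CH:6]/[CH:5]=[O:1]`

Read from left to right, both reactions drawn here are of one class: each is a 1,5-shift of an acyl group between the two oxygens of an enol ester of a 1,3-dicarbonyl compound.

One group separates the two reactants: C8 carries a 1,3-dioxolan-2-yl group in the 1,3-dioxolan-2-yl member and a hydrogen atom in the hydrogen member. The 1,3-dioxolan-2-yl group is a saturated five-membered ring of three carbons and two oxygens, attached through the carbon that stands between the two oxygens. In each reactant, a methyl group sits on the ketone carbon C2, which bears the carbonyl oxygen O9. C2 is joined to C6, C6 is double-bonded to C5, and C5 carries the enol oxygen O1. O1 is bonded to the acyl carbon C8, which also holds a doubly bonded oxygen. In both reactions, O9-C8 forms and O1-C8 breaks. C2-C6 rises to a double bond, C5-O1 rises to a double bond, O9-C2 drops to a single bond and C6-C5 drops to a single bond. The changed group stands directly on C8, the atom that gains a bond to O9 and loses its bond to O1. Each product is again an enol ester: O9 holds the acyl group, C2 keeps the methyl group and is double-bonded to C6, and C5 is an aldehyde carbon bearing O1.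

Gaps of 1.0 kcal/mol or less are left uncalled; one set of geometries, from the gas phase, serves both media; the zero of both barriers is the reactant at its lowest located minimum; the numbers compared are electronic energies at B3LYP-D3(BJ)/def2-SVP.

In the gas phase one finds a barrier of 16.0 kcal/mol for the 1,3-dioxolan-2-yl member and of 14.5 kcal/mol for the hydrogen member; between the two lies a gap of 1.5 kcal/mol, the hydrogen member being the lower.

In a conductor-like polarizable continuum model of acetonitrile the barrier is 13.8 kcal/mol for the 1,3-dioxolan-2-yl member and 14.8 kcal/mol for the hydrogen member: the two lie 1.0 kcal/mol apart, too close to call.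

Going from the gas phase to the conductor-like model of acetonitrile, the barrier of the 1,3-dioxolan-2-yl member moves by -2.2 kcal/mol, that of the hydrogen member by +0.3 kcal/mol; with its sign, as the hydrogen member's barrier less the 1,3-dioxolan-2-yl member's, the gap reads -1.5 kcal/mol and then +1.0 kcal/mol: a move of 2.5 kcal/mol.

Over 311 counted pairs, made of 235 reactions of this class, the same change of medium moves a barrier by 0.5 kcal/mol in the median and a pair's gap by 0.3 kcal/mol, sizes without sign; eight of ten gaps move by 0.8 kcal/mol or less; the order that is called in the gas phase, in 175 pairs, stands in the conductor-like model of acetonitrile in 149, is turned round in none and is too close to call in 26; the count takes in this pair too.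

For a further pair of this class, the gap in the conductor-like model of acetonitrile is estimated as the gap in the gas phase, plus or minus 0.8 kcal/mol in eight cases of ten; the barriers themselves move somewhat further: 0.5 kcal/mol in the median against 0.3 kcal/mol, less than twice as far; these numbers are on the change of medium alone, not on how true the continuum model is.

For this pair the gap's move is 2.5 kcal/mol: beyond the 0.8 kcal/mol that covers eight cases of ten; the hydrogen member has the lower barrier in the gas phase; in the conductor-like model of acetonitrile the two are too close to call.

How often such an estimate holds was counted on some computed cases of the class; for further cases it may hold less often.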